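Start with the bonds, and look at the whole step: `O=[C:6]1[CH:7]=[C:8](C2OCCO2)[CH2:2]1>>O=[C:6]=[CH:7][C:8](C1OCCO1)=[CH2:2]`. One bond has to break, C6-C2, and the drawing shows no bond forming between atoms that were apart. What else changes in the drawing? C6-C7 rises to a double bond, C8-C2 rises to a double bond, and C7-C8 drops to a single bond. Count the atoms on the left: C6, C7, C8 and C2 make a four-membered ring, with the carbonyl oxygen on C6 and the five-membered ring with its two oxygens on C8. On the right that four-membered ring is gone, C6 keeps its oxygen, and C2 is a methylene end on C8. The step drawn here, read from left to right, is an electrocyclic ring opening of a cyclobutenone to a vinylketene.

So what do you want to know? How high is the saddle point between these two structures? How far does that number differ from level to level? And where does the product lie against the reactant? The saddle point and the minima on both sides were optimised at B3LYP-D3(BJ)/def2-SVP, and each other level you meet here is a single point on those geometries.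

Read every energy as electronic energy at B3LYP-D3(BJ)/def2-SVP in the gas phase unless the sentence names something else, and every barrier as measured from the reactant at its lowest located minimum. Begin with the optimised structures themselves: the calculation finds a 24.9 kcal/mol barrier at B3LYP-D3(BJ)/def2-SVP in the gas phase, in electronic energy, above the reactant at its lowest located minimum. What does a change of basis set give? On those geometries you get a 25.6 kcal/mol barrier at B3LYP-D3(BJ)/6-31G(d)//B3LYP-D3(BJ)/def2-SVP in the gas phase, in electronic energy, above the reactant at its lowest located minimum. And a change of functional on that basis set? On the same geometries you read a 28.6 kcal/mol barrier at M06-2X/6-31G(d)//B3LYP-D3(BJ)/def2-SVP in the gas phase, in electronic energy, above the reactant at its lowest located minimum.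

Now turn to the far end of the path, the product against the reactant. For the optimised structures, the calculation has a -7.9 kcal/mol reaction energy at B3LYP-D3(BJ)/def2-SVP in the gas phase, in electronic energy, between the reactant and the product, each at its lowest located minimum. On those geometries the other basis set brings a -6.0 kcal/mol reaction energy at B3LYP-D3(BJ)/6-31G(d)//B3LYP-D3(BJ)/def2-SVP in the gas phase, in electronic energy, between the reactant and the product, each at its lowest located minimum. With the other functional, on the same geometries, you read a -4.2 kcal/mol reaction energy at M06-2X/6-31G(d)//B3LYP-D3(BJ)/def2-SVP in the gas phase, in electronic energy, between the reactant and the product, each at its lowest located minimum.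

Back to the saddle point, then: how far does the barrier at each other level differ from the barrier of the optimised structures? Take the change of basis set to begin with. From B3LYP-D3(BJ)/def2-SVP to B3LYP-D3(BJ)/6-31G(d)//B3LYP-D3(BJ)/def2-SVP the barrier, counted from the reactant at its lowest located minimum, moves by 0.7 kcal/mol, which counts as about the same; both barriers are in electronic energy in the gas phase. Now the change of functional. From B3LYP-D3(BJ)/def2-SVP to M06-2X/6-31G(d)//B3LYP-D3(BJ)/def2-SVP the barrier, counted from the reactant at its lowest located minimum, rises by 3.7 kcal/mol; both barriers are in electronic energy in the gas phase.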